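`C[O:7][C@H:2](O)[CH:5]=[C:9](O)O>>C[O:7][C:9](O)(O)/[CH:5]=[CH:2]/O` is a methoxy shift along a three-carbon chain. On the left the methoxy group sits on a carbon that also bears a hydroxyl group, next to an alkene ending in a carbon with two hydroxyl groups. On the right it sits on that dihydroxy carbon, and the double bond has moved. C9-O7 forms and C2-O7 breaks. Which has come furthest at the transition state: the old bond from the methoxy oxygen to the carbinol carbon, or the new one to the dihydroxy carbon?

Bond by bond, the Wiberg order (IAO basis, at B3LYP-D3(BJ)/def2-SVP) at the reactant end of the path, then at the transition state, then at the product end: C9-O7 0.02, 0.21, 0.91; C2-O7 0.94, 0.26, 0.01; C9-C5 1.69, 1.28, 0.97; C2-C5 1.00, 1.37, 1.81.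

The methoxy oxygen is the only atom shared by C2-O7 and C9-O7, and of the bonds that form or break, C2-O7, which breaks, has come furthest at the transition state, 73% of its change in bond order, and C9-O7, which forms, least, 22%. The reacting atoms O7, C2, C5 and C9 close a ring of four atoms at the transition state. The transition state has a single imaginary frequency of 360i cm-1; of the stretching of the two forming and breaking bonds in that mode C9-O7 makes up the largest share, 55%.

The IAO charges on the labelled atoms, at B3LYP-D3(BJ)/def2-SVP, in e, again at the reactant end of the path, the transition state and the product end: C9 0.41, 0.54, 0.57; C5 -0.33, -0.35, -0.27; C2 0.28, 0.23, 0.09; O7 -0.40, -0.64, -0.41.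

O7 is the ether oxygen, holding its methyl group throughout while it changes carbon partners; at the transition state O7 is more negative than at the reactant end of the path, by 0.24 e, and than at the product end, by 0.23 e. C9 is the alkene terminus with the two hydroxyl groups, the carbon that receives the methoxy group; on the way to the transition state C9 has become more positive by 0.13 e: the largest such shift among the labelled atoms.

Reactant end of the path, transition state, product end: in that order, the sum of the Wiberg orders of the changing bonds that end at one atom: O7 (C9-O7 and C2-O7): 0.96, 0.47, 0.92, the transition state's the lowest of the three; C9 (C9-O7 and C9-C5): 1.71, 1.49, 1.88, the transition state's the lowest of the three. Of every 100 labelled atoms, in the steps computed for this set as this one was, that have two or more changing bonds and are more negative at the transition state than at either end of the path, the sum of these bonds' orders is lowest at the transition state, by 0.10 or more against both ends, in 95, neither lowest nor highest by that much in 5, and highest in 0; O7 is one of the 95 with the lowest sum at the transition state.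

For moving the methoxy group from C2 to C9 through this four-membered ring, the calculation gives a barrier in electronic energy above the minimum at the reactant end of the path at ωB97M-V/def2-TZVP//B3LYP-D3(BJ)/def2-SVP in the gas phase that comes to 52.9 kcal/mol.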